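Question: how high is the barrier of the rearrangement `CC(C)(C)O[C:6]([CH2:8][O:7][CH:1]=[CH2:9])=[CH2:5]>>CC(C)(C)O[C:6](=[CH2:8])[CH2:5][CH2:9][CH:1]=[O:7]`, and what does that number depend on?

As drawn, the reactant `[CH2:9]=[CH:1][O:7][CH2:8][C:6](=[CH2:5])OC(C)(C)C` holds a vinyl group, C1 and C9, bound through O7 to the methylene C8. C8 is bonded to C6, which carries the double bond to C5 and a tert-butoxy group. No other substituent sits on the reacting atoms. In the step C9-C5 forms and O7-C8 breaks. C1-O7 rises to a double bond and C9-C1 drops to a single bond, which makes the aldehyde of `[CH2:8]=[C:6]([CH2:5][CH2:9][CH:1]=[O:7])OC(C)(C)C`. C8-C6 rises to a double bond and C6-C5 drops to a single bond. At the transition state the reacting atoms form a ring of six atoms in a chair.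

The forecaster reasoned that the oxygen substituent on C6 could donate into the delocalized electrons of the ring. It expected the barrier to lie somewhat under that of the unsubstituted parent, and it thought that the group takes no part in bond making or breaking. For the reaction energy the forecaster argued that a carbonyl group replacing a carbon-carbon double bond should release energy. It expected the enol ether, present on both sides, to change the balance very slightly.

On conventions, what follows is electronic energy at ωB97M-V/def2-TZVP on geometries from B3LYP-D3(BJ)/def2-SVP in the gas phase wherever nothing else is named, with each barrier counted from the reactant at its lowest located minimum. For the climb to the saddle point the calculation finds a barrier of 36.5 kcal/mol in electronic energy above the reactant at its lowest located minimum at ωB97M-V/def2-TZVP//B3LYP-D3(BJ)/def2-SVP in the gas phase. The blind forecast of 27.0 kcal/mol for the barrier in electronic energy above the reactant at its lowest located minimum at ωB97M-V/def2-TZVP//B3LYP-D3(BJ)/def2-SVP in the gas phase lies 9.5 kcal/mol under the calculated value. Across the whole step there is a -19.9 kcal/mol reaction energy in electronic energy between the separate, relaxed molecules of the two sides at ωB97M-V/def2-TZVP//B3LYP-D3(BJ)/def2-SVP in the gas phase. On this energy, the blind forecast of -18.0 kcal/mol for the reaction energy in electronic energy between the separate, relaxed molecules of the two sides at ωB97M-V/def2-TZVP//B3LYP-D3(BJ)/def2-SVP in the gas phase lies 1.9 kcal/mol over the calculated value and counts as a hit.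

Now the kind of energy. Adding the vibrational ground level gives a barrier of 35.0 kcal/mol in electronic energy with zero-point energy above the reactant at its lowest located minimum at ωB97M-V/def2-TZVP//B3LYP-D3(BJ)/def2-SVP in the gas phase. The enthalpy of activation is the difference in enthalpy between the saddle point and the reactant, that is, the electronic energy with zero-point and thermal terms added. Here it comes out as a barrier of 34.6 kcal/mol in enthalpy above the reactant at its lowest located minimum at ωB97M-V/def2-TZVP//B3LYP-D3(BJ)/def2-SVP in the gas phase. The harmonic treatment yields a barrier of 36.3 kcal/mol in free energy (harmonic, 1 atm) above the reactant at its lowest located minimum at ωB97M-V/def2-TZVP//B3LYP-D3(BJ)/def2-SVP in the gas phase. With the low modes treated separately one has a barrier of 35.9 kcal/mol in free energy (low modes after Grimme, 1 atm) above the reactant at its lowest located minimum at ωB97M-V/def2-TZVP//B3LYP-D3(BJ)/def2-SVP in the gas phase, and at the other standard state a barrier of 35.9 kcal/mol in free energy (low modes after Grimme, 1 M) above the reactant at its lowest located minimum at ωB97M-V/def2-TZVP//B3LYP-D3(BJ)/def2-SVP in the gas phase.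

Next the level of theory: keeping the structures of the saddle point and of the minima on both sides as B3LYP-D3(BJ)/def2-SVP gave them, the barrier in electronic energy above the reactant at its lowest located minimum in the gas phase is 30.9 kcal/mol at B3LYP-D3(BJ)/def2-SVP, 28.7 kcal/mol at B3LYP-D3(BJ)/6-31G(d), 29.7 kcal/mol at B3LYP-D3(BJ)/def2-TZVP and 36.5 kcal/mol at ωB97M-V/def2-TZVP. In detail, set against B3LYP-D3(BJ)/def2-SVP, B3LYP-D3(BJ)/6-31G(d)//B3LYP-D3(BJ)/def2-SVP lowers the barrier, counted from the reactant at its lowest located minimum, by 2.2 kcal/mol, both in electronic energy in the gas phase. Likewise, set against B3LYP-D3(BJ)/def2-SVP, B3LYP-D3(BJ)/def2-TZVP//B3LYP-D3(BJ)/def2-SVP lowers the barrier, counted from the reactant at its lowest located minimum, by 1.2 kcal/mol, both in electronic energy in the gas phase.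

Finally the medium. For the polar solvent, going from the gas phase to a conductor-like polarizable continuum model of acetonitrile at B3LYP-D3(BJ)/def2-SVP, in electronic energy, lowers the barrier, counted from the reactant at its lowest located minimum, by 1.2 kcal/mol, while going from the gas phase to the SMD (solvation model based on density) continuum model of acetonitrile at B3LYP-D3(BJ)/def2-SVP, in electronic energy, moves the barrier, counted from the reactant at its lowest located minimum, by 0.9 kcal/mol, which counts as about the same. For the other solvent, going from the gas phase to a conductor-like polarizable continuum model of toluene at B3LYP-D3(BJ)/def2-SVP, in electronic energy, moves the barrier, counted from the reactant at its lowest located minimum, by 0.6 kcal/mol, which counts as about the same, and going from the gas phase to the SMD (solvation model based on density) continuum model of toluene at B3LYP-D3(BJ)/def2-SVP, in electronic energy, moves the barrier, counted from the reactant at its lowest located minimum, by 0.6 kcal/mol, which counts as about the same.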